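How high is the barrier of this step, and how much does the number depend on the level of theory?

Let us start with the drawing: `C1CC1[C:5]#[N+:7][O-:8].Cl[CH:9]=[CH2:2]>>Cl[C@@H:9]1[C:5](C2CC2)=[N:7][O:8][CH2:2]1`. C5 carries a cyclopropyl group and is joined by a triple bond to N7, which has a positive formal charge. N7 is bonded to O8, which has a negative formal charge. In the other molecule, C9 carries the chlorine atom and one hydrogen, and it is joined by a double bond to C2, a methylene end.

The drawn product tells us which bonds must form: C5-C9 and O8-C2. The product has a ring of five atoms, C9, C5, N7, O8 and C2, with the chlorine atom still on C9 and the cyclopropyl group still on C5. In the drawing, C5-N7 drops to a double bond and C9-C2 drops to a single bond.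

The step drawn here, read from left to right, is a 1,3-dipolar cycloaddition of a nitrile oxide to an alkene.

The saddle point and the minima on both sides were optimised at B3LYP-D3(BJ)/def2-SVP, and every other level here is a single point on those geometries. At the saddle point, the reacting atoms form a ring of five atoms. So we have two open questions. What does each other level do to the barrier? And how high is the barrier at each level?

The level is B3LYP-D3(BJ)/def2-SVP in the gas phase, the energies are given in electronic energy and a barrier is counted from the separated molecules, unless something else is named.

Take the change of functional on its own, with the basis set kept: going from B3LYP-D3(BJ)/def2-SVP to ωB97X-D/def2-SVP//B3LYP-D3(BJ)/def2-SVP, in electronic energy in the gas phase, raises the barrier, counted from the separated molecules, by 4.0 kcal/mol. Now change the basis set as well: going from B3LYP-D3(BJ)/def2-SVP to ωB97X-D/def2-TZVP//B3LYP-D3(BJ)/def2-SVP, in electronic energy in the gas phase, raises the barrier, counted from the separated molecules, by 6.8 kcal/mol.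

With the shifts in hand, we can turn to the barriers themselves. Level after level on the same structures (the saddle point and the minima on both sides, from B3LYP-D3(BJ)/def2-SVP), the barrier in electronic energy above the separated molecules in the gas phase reads 10.0 kcal/mol at B3LYP-D3(BJ)/def2-SVP, 14.0 kcal/mol at ωB97X-D/def2-SVP and 16.8 kcal/mol at ωB97X-D/def2-TZVP.

What about the energy between the two ends of the path, from the separated molecules to the ring `Cl[C@H]1CON=C1C1CC1`? The calculation gives a -43.0 kcal/mol reaction energy at B3LYP-D3(BJ)/def2-SVP in the gas phase, in electronic energy, between the separate, relaxed molecules of the two sides. Next in the same order of levels comes a -48.2 kcal/mol reaction energy at ωB97X-D/def2-SVP//B3LYP-D3(BJ)/def2-SVP in the gas phase, in electronic energy, between the separate, relaxed molecules of the two sides. The series closes with a -44.0 kcal/mol reaction energy at ωB97X-D/def2-TZVP//B3LYP-D3(BJ)/def2-SVP in the gas phase, in electronic energy, between the separate, relaxed molecules of the two sides.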